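Question: what does the barrier of the rearrangement `C[Si](C)(C)C/[CH:7]=[CH:5]\[CH2:8][O:1][CH:6]=[CH2:4]>>C[Si](C)(C)C[C@H:7]([CH2:4][CH:6]=[O:1])[CH:5]=[CH2:8]` amount to, and which quantity is meant by that word?

As drawn, the reactant `[CH2:4]=[CH:6][O:1][CH2:8]/[CH:5]=[CH:7]\C[Si](C)(C)C` has a vinyl group, C4 and C6, bound through O1 to the allylic methylene C8. The alkene carbon C7 carries a methylene group that bears the trimethylsilyl group, and this substituent stands cis on the C5-C7 double bond. C4-C7 forms and O1-C8 breaks. C6-O1 rises to a double bond, which gives the aldehyde of `[CH2:8]=[CH:5][C@@H:7]([CH2:4][CH:6]=[O:1])C[Si](C)(C)C`. C8-C5 rises to a double bond, a terminal vinyl group. C4-C6 drops to a single bond, and C5-C7 drops to a single bond. At the transition state the reacting atoms form a ring of six atoms, in the boat shape.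

The forecaster reasoned that a boat would normally cost more than a chair. It thought that the cis substituent would erode that gap, and that the silicon next to C7 should ease the barrier a little by donating toward developing positive character. For the reaction energy, the forecaster expected a strong gain from the new carbonyl group and the new carbon-carbon single bond, and it expected a small cost for trading an internal alkene for a terminal one.

A convention comes before any energy: the level is ωB97M-V/def2-TZVP//B3LYP-D3(BJ)/def2-SVP in the gas phase and the energies are given in electronic energy, unless something else is named; a barrier is counted from the reactant at its lowest located minimum. For the saddle point the calculation finds a 39.2 kcal/mol barrier in electronic energy above the reactant at its lowest located minimum at ωB97M-V/def2-TZVP//B3LYP-D3(BJ)/def2-SVP in the gas phase. On that height, the blind forecast of 29.0 kcal/mol for the barrier in electronic energy above the reactant at its lowest located minimum at ωB97M-V/def2-TZVP//B3LYP-D3(BJ)/def2-SVP in the gas phase was 10.2 kcal/mol too low. The blind forecast of -17.0 kcal/mol for the reaction energy in electronic energy between the separate, relaxed molecules of the two sides at ωB97M-V/def2-TZVP//B3LYP-D3(BJ)/def2-SVP in the gas phase was 3.3 kcal/mol too low.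

Now the kinds of energy. With vibrations included, going from electronic energy to electronic energy with zero-point energy at B3LYP-D3(BJ)/def2-SVP in the gas phase lowers the barrier, counted from the reactant at its lowest located minimum, by 2.1 kcal/mol. The enthalpy of activation is the difference in enthalpy between the transition state and the reactant, thermal terms included. Here going from electronic energy to enthalpy at B3LYP-D3(BJ)/def2-SVP in the gas phase lowers the barrier, counted from the reactant at its lowest located minimum, by 2.2 kcal/mol. The free energy comes out as a 37.6 kcal/mol barrier in free energy (harmonic, 1 atm) above the reactant at its lowest located minimum at ωB97M-V/def2-TZVP//B3LYP-D3(BJ)/def2-SVP in the gas phase. Treating the low modes after Grimme leaves a 37.4 kcal/mol barrier in free energy (low modes after Grimme, 1 atm) above the reactant at its lowest located minimum at ωB97M-V/def2-TZVP//B3LYP-D3(BJ)/def2-SVP in the gas phase, and the other standard state leaves a 37.4 kcal/mol barrier in free energy (low modes after Grimme, 1 M) above the reactant at its lowest located minimum at ωB97M-V/def2-TZVP//B3LYP-D3(BJ)/def2-SVP in the gas phase.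

The starting point of the count remains. Taken from the other zero, the same saddle point has a 38.6 kcal/mol barrier in electronic energy above the minimum at the reactant end of the path at ωB97M-V/def2-TZVP//B3LYP-D3(BJ)/def2-SVP in the gas phase.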